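Both paths start from the same two molecules, `CC(C)[C:6]#[N+:3][O-:5]` and `C[C:9]#[C:7]Br`, and both end in a five-membered ring that holds one oxygen and one nitrogen side by side. The nitrile oxide is a short chain: an isopropyl group on C6, then N3, then O5, with a plus charge on N3 and a minus charge on O5. The alkyne carries a methyl group on C9 and a bromine on C7. In both products the isopropyl group stays on C6, the bromine stays on C7 and the methyl group stays on C9. Each path forms two new bonds, one from C6 and one from O5, and both triple bonds of the drawing end up inside the ring.

The fork lies in the two different ends of the alkyne. One way of joining the partners is drawn as `CC(C)[C:6]#[N+:3][O-:5].C[C:9]#[C:7]Br>>CC(C)[c:6]1[n:3][o:5][c:7](Br)[c:9]1C`. Here C6-C9 forms and O5-C7 forms, and the bromo-bearing carbon ends up bonded to the ring oxygen in `Cc1c(C(C)C)noc1Br`. The other way is drawn as `CC(C)[C:6]#[N+:3][O-:5].C[C:9]#[C:7]Br>>CC(C)[c:6]1[n:3][o:5][c:9](C)[c:7]1Br`. Here C6-C7 forms and O5-C9 forms, and the bromo-bearing carbon ends up bonded to C6 in `Cc1onc(C(C)C)c1Br`, with the methyl-bearing carbon on the ring oxygen.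

For tracking the new bonds along each route, bond orders are Wiberg bond orders in the IAO basis, at B3LYP-D3(BJ)/def2-SVP. A chemist holding this pair of drawings has a few plain questions. How close are the new bonds at each transition state? How high is each barrier from the shared starting point? Does one new bond run ahead of the other on either route? And how do the two ring products compare in energy?

At the transition state of each path the reacting atoms form a ring of five atoms. Take the route that puts the bromo-bearing carbon on oxygen. The optimised structure has lengths of 2.28 Å for C6-C9 and 2.32 Å for O5-C7 at the transition state of the bromo-bearing carbon at oxygen path. How far have these two bonds come? C6-C9 has covered 20% of the way to its product bond order, and O5-C7 has covered 17% of the way to its product bond order.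

Now the route that puts the bromo-bearing carbon on carbon. Its optimised structure has lengths of 2.27 Å for C6-C7 and 2.35 Å for O5-C9 at the transition state of the bromo-bearing carbon at carbon path. The same question applies to this pair of bonds. C6-C7 has covered 20% of the way to its product bond order, and O5-C9 has covered 16% of the way to its product bond order.

With both saddle points drawn, the energies can come in. Here the level is ωB97M-V/def2-TZVP//B3LYP-D3(BJ)/def2-SVP in the gas phase, energies are told in electronic energy and a barrier is measured from the separated molecules, save where something else is named. Going from one route to the other, from the bromo-bearing carbon at carbon path to the bromo-bearing carbon at oxygen path the barrier in electronic energy above the separated molecules at ωB97M-V/def2-TZVP//B3LYP-D3(BJ)/def2-SVP in the gas phase goes up by 3.6 kcal/mol, from 14.4 kcal/mol to 18.0 kcal/mol. At the fork, the bromo-bearing carbon at carbon path is favoured over the bromo-bearing carbon at oxygen path, of the paths computed.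

What sets the two saddle points apart? Begin inside each one, with the pair of new bonds on that route. In the calculation, C6-C7 and O5-C9 are about equally far along at the transition state of the bromo-bearing carbon at carbon path. Likewise, C6-C9 and O5-C7 are about equally far along at the transition state of the bromo-bearing carbon at oxygen path. Where does each saddle point stand between the starting molecules and the ring? Here, the transition state is early in both paths.

The two rings differ in where the bromine and the methyl group sit. For these two products, the reaction energy in electronic energy between the separate, relaxed molecules of the two sides at ωB97M-V/def2-TZVP//B3LYP-D3(BJ)/def2-SVP in the gas phase on the bromo-bearing carbon at oxygen path, -85.0 kcal/mol, is higher than that on the bromo-bearing carbon at carbon path, -88.7 kcal/mol.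

Last comes the pair of barriers at the level used for the geometries. On that count, the barrier in electronic energy above the separated molecules at B3LYP-D3(BJ)/def2-SVP in the gas phase on the bromo-bearing carbon at oxygen path, 13.9 kcal/mol, is higher than that on the bromo-bearing carbon at carbon path, 10.0 kcal/mol.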